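`C[C:3]1=[C:8](c2ccc(C#N)cc2)[CH2:1][S:6](=O)(=O)[CH2:2]1`

Two bonds have to break, C1-S6 and C2-S6, and both belong to the sulfur atom S6. The starting material, `C[C:3]1=[C:8](c2ccc(C#N)cc2)[CH2:1][S:6](=O)(=O)[CH2:2]1`, is a five-membered ring. Going round it from the sulfur, the atoms are S6, C1, C8, C3 and C2, and then S6 again. S6 carries two oxygens, C3 carries a methyl group, and C8 carries a phenyl ring with a cyano group in the para position. The rest of the work stays among the ring carbons. C1-C8 rises to a double bond, C3-C2 rises to a double bond, and C8-C3 drops to a single bond. None of the changing bonds lies in the methyl group, the aryl ring or the cyano group.

What comes out is the diene `[CH2:2]=[C:3](C)[C:8](=[CH2:1])c1ccc(C#N)cc1` and sulfur dioxide, `O=[S:6]=O`. C1 and C2 end up as the two methylene ends of the diene, and S6 leaves with both of its oxygens. C1 is bonded to C8, the carbon with the aryl ring, and C2 is bonded to C3, the carbon with the methyl group. The two ends of the ring are therefore different.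

Three things are open for anyone who wants this diene out of its ring. How high is the barrier? Where along the path does the transition state lie? And do C1-S6 and C2-S6 let go together or one after the other?

Unless something else is named, an energy here is an electronic energy at B3LYP-D3(BJ)/def2-SVP in the gas phase, and a barrier is counted from the minimum at the reactant end of the path. The bond orders are of Wiberg's kind, in the IAO basis and the charges are IAO charges.

The thing to watch on the climb is the pair of carbon-sulfur bonds: at 25% of the stretch of the path in which the bonds change the electronic energy at B3LYP-D3(BJ)/def2-SVP in the gas phase is 13.0 kcal/mol above the minimum at the reactant end of the path, with C1-S6 at 2.07 Å (bond order 0.58), C2-S6 at 1.94 Å (0.66).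

The transition state is the next place to look. In the calculation, the transition state comes at 53% of the stretch of the path in which the bonds change. Judged by how far the bond changes have come, the transition state is central. The climb to that point comes out as a 20.3 kcal/mol barrier in electronic energy above the minimum at the reactant end of the path at B3LYP-D3(BJ)/def2-SVP in the gas phase. Beside it stands a 34.7 kcal/mol barrier in electronic energy above the minimum at the reactant end of the path at ωB97M-V/def2-TZVP//B3LYP-D3(BJ)/def2-SVP in the gas phase.

Now for the two bonds on S6, the question that matters most to a chemist drawing the arrows. Along the path the bonds change in one stage. C1-S6 reaches half of its change at 46% of the stretch of the path in which the bonds change, and C2-S6 reaches half of its change at 55% of that stretch.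

What remains to look at is the contact S6 keeps with C1 and C2 as the sulfur dioxide departs from the new diene. On the computed path, at 98% of the stretch of the path in which the bonds change the electronic energy at B3LYP-D3(BJ)/def2-SVP in the gas phase is 9.6 kcal/mol above the minimum at the reactant end of the path, with C1-S6 at 2.85 Å (bond order 0.05), C2-S6 at 2.70 Å (0.10).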